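Let us start with what is drawn on the board. On one side we have `[CH:3]#[N+:1][NH-:4]`: a chain of three atoms, with C3 carrying one hydrogen, N1 in the middle bearing a formal plus charge, and N4 carrying one hydrogen and a formal minus charge. Beside it stands `CCO[C:7]1=[CH:5]CCCC1`: a six-membered carbon ring with one double bond, C7-C5, where C7 carries the ethoxy group and C5 carries one hydrogen.

The two ends of the chain can meet the two ends of the double bond in two ways. In one, drawn as `[CH:3]#[N+:1][NH-:4].CCO[C:7]1=[CH:5]CCCC1>>CCO[C@:7]12CCCC[C@H:5]1[NH:4][N:1]=[CH:3]2`, new bonds C3-C7 and N4-C5 form, giving `CCO[C@@:7]12[CH:3]=[N:1][NH:4][C@@H:5]1CCCC2`; we call this the ethoxy-bearing carbon at carbon path. In the other, new bonds C3-C5 and N4-C7 form, giving `CCO[C@@:7]12CCCC[C@@H:5]1[CH:3]=[N:1][NH:4]2`; we call this the ethoxy-bearing carbon at nitrogen path. Either way C7-C5 drops to a single bond, C3-N1 drops from a triple to a double bond, and a new five-membered ring is fused to the six-membered one.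

What might the structures alone tell us? The forecaster reasoned that the oxygen would push density onto C5 and leave C7 partly positive. It thought that C3 would be the electrophilic end of the chain and N4 the nucleophilic end. The forecaster argued that the filled orbital of the alkene should meet an empty orbital concentrated on C3. One would then expect C3 to pair with C5 and N4 with C7. The forecaster judged that the rival pairing would be a mismatch at both ends. The forecaster expected that the ethoxy-bearing carbon at nitrogen path would have the lower barrier. The forecaster thought that one strong donor on one alkene carbon would open a gap between the two barriers.

Unless the sentence names something else, read every energy as electronic energy at ωB97M-V/def2-TZVP on geometries from B3LYP-D3(BJ)/def2-SVP in the gas phase and every barrier as measured from the separated molecules. The blind forecast that the ethoxy-bearing carbon at nitrogen path would have the lower barrier holds: the barrier in electronic energy above the separated molecules at ωB97M-V/def2-TZVP//B3LYP-D3(BJ)/def2-SVP in the gas phase on the ethoxy-bearing carbon at nitrogen path, 12.9 kcal/mol, is lower than that on the ethoxy-bearing carbon at carbon path, 15.3 kcal/mol. On the size of the gap, the blind forecast of 4.0 kcal/mol for the gap by which the ethoxy-bearing carbon at nitrogen path would lie below the other, both barriers taken in electronic energy above the separated molecules at ωB97M-V/def2-TZVP//B3LYP-D3(BJ)/def2-SVP in the gas phase, came out 1.6 kcal/mol too large, which counts as a hit.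

Now we walk each path to its saddle point, where the reacting atoms form a ring of five atoms. Take the pairing that joins C3 to C7. Its saddle point shows lengths of 2.17 Å for C3-C7 and 2.44 Å for N4-C5 at the transition state of the ethoxy-bearing carbon at carbon path. Now the pairing that joins C3 to C5. There the optimised structure has lengths of 2.13 Å for C3-C5 and 2.66 Å for N4-C7 at the transition state of the ethoxy-bearing carbon at nitrogen path. By bond order is meant the Wiberg bond order in the IAO basis, at B3LYP-D3(BJ)/def2-SVP. At the transition state of the ethoxy-bearing carbon at nitrogen path, N4-C7 is less advanced than C3-C5.

Now for the verdict on the pair. The ethoxy-bearing carbon at nitrogen path is favoured over the ethoxy-bearing carbon at carbon path, of the paths computed. In numbers, the barrier in electronic energy above the separated molecules at ωB97M-V/def2-TZVP//B3LYP-D3(BJ)/def2-SVP in the gas phase of the ethoxy-bearing carbon at nitrogen path lies 2.4 kcal/mol below that of the ethoxy-bearing carbon at carbon path.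

What sets the two saddle points apart? How far have the new bonds come on each path? The mean share of their change in bond order that the two forming bonds have made at the transition state of the ethoxy-bearing carbon at carbon path, 29%, and that at the transition state of the ethoxy-bearing carbon at nitrogen path, 24%, are about the same. And where do the two saddle points stand along their paths? The transition state is early in both paths. How evenly do the two new bonds form? The synchronicity at the transition state of the ethoxy-bearing carbon at nitrogen path, 0.56, is smaller than that at the transition state of the ethoxy-bearing carbon at carbon path, 0.87.

What about the two fused products themselves? The reaction energy in electronic energy between the separate, relaxed molecules of the two sides at ωB97M-V/def2-TZVP//B3LYP-D3(BJ)/def2-SVP in the gas phase on the ethoxy-bearing carbon at nitrogen path, -68.0 kcal/mol, is lower than that on the ethoxy-bearing carbon at carbon path, -62.7 kcal/mol. A final look at the two barriers: the barrier in electronic energy above the separated molecules at B3LYP-D3(BJ)/def2-SVP in the gas phase on the ethoxy-bearing carbon at nitrogen path, 8.0 kcal/mol, is lower than that on the ethoxy-bearing carbon at carbon path, 11.0 kcal/mol.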